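Which bonds have to be made and broken in `CO[C:3]([CH:8]=[CH2:6])=[CH2:1].N#C[C:9]#[C:2]C#N>>CO[C:3]1=[CH:8][CH2:6][C:9](C#N)=[C:2](C#N)[CH2:1]1`? The step drawn here, read from left to right, is a Diels-Alder reaction with an alkyne as the dienophile. Two bonds have to be made, C6-C9 and C1-C2, and none has to break outright; the other four bonds change their order.

Where do you find those atoms? Look at the diene, `[CH2:6]=[CH:8][C:3](=[CH2:1])OC`. It is a chain of four carbons, C1, C3, C8 and C6, with double bonds at C3-C1 and C6-C8, joined by the single bond C8-C3. Both ends of the chain are methylene ends: C1 and C6 carry two hydrogens each. C8 carries one hydrogen, and C3, an inner carbon of the chain, carries a methoxy group through its oxygen.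

And the partner? The alkyne `N#C[C:9]#[C:2]C#N` has C9 and C2 joined by a triple bond, with a cyano group on each of the two carbons. You pair the ends like this: C6 bonds to C9, and C1 bonds to C2. C1 is the methylene end attached to the methoxy-bearing C3.

What becomes of the old bonds? C3-C1 drops to a single bond, and C6-C8 drops to a single bond. C8-C3 rises to a double bond, and C9-C2 goes from a triple to a double bond. At the saddle point the reacting atoms form a ring of six atoms.

The product, `CO[C:3]1=[CH:8][CH2:6][C:9](C#N)=[C:2](C#N)[CH2:1]1`, is a closed carbon ring with two methylene carbons, C1 and C6, between its two double bonds; the methoxy group stands on one double bond and both cyano groups on the other.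

Gas phase, electronic energies, barriers from the separated molecules; the geometries come from B3LYP-D3(BJ)/def2-SVP. 10.1 kcal/mol at B3LYP-D3(BJ)/def2-SVP, 11.8 kcal/mol at B3LYP-D3(BJ)/def2-TZVP: this step's barrier moves by +1.7 kcal/mol between the two. Its class, 78 steps computed alike, has a median of +2.5 kcal/mol for that change, with eight of ten from +1.6 kcal/mol to +3.1 kcal/mol: this step lies inside that span. Add the class's median to a barrier at B3LYP-D3(BJ)/def2-SVP: in eight of ten or more of these steps the sum lay within 0.9 kcal/mol of the barrier at B3LYP-D3(BJ)/def2-TZVP; on a next step of the class allow for as much. For this step too the sum came within the allowance: 12.6 kcal/mol, 0.8 kcal/mol from its barrier at B3LYP-D3(BJ)/def2-TZVP; without the median added the miss is 1.7 kcal/mol; this step is itself among the 78 steps counted.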